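Start with the two partners as drawn. The first is `O=C1CC[N+:2](=[CH2:3])[N-:1]1`, a five-membered ring built from a carbonyl carbon, two methylene carbons and two nitrogens joined to each other. N1 carries the formal minus charge and sits right beside the carbonyl group. N2 carries the formal plus charge and is double-bonded to C3, a methylene group outside the ring. The second partner is `Fc1c(F)c(F)c([C:5]#[CH:6])c(F)c1F`, a terminal alkyne. C5 carries the pentafluorophenyl ring, with fluorine on five of its six ring carbons, and C6 carries a hydrogen.

The reacting ends are N1 and C3 on the ring partner, and C5 and C6 on the alkyne. Two new bonds have to form, and the alkyne can be joined on in two ways. On the substituted carbon at nitrogen path, C3-C6 forms and N1-C5 forms, giving `O=C1CC[N:2]2[CH2:3][CH:6]=[C:5](c3c(F)c(F)c(F)c(F)c3F)[N:1]12`. On the substituted carbon at carbon path, C3-C5 forms and N1-C6 forms, giving `O=C1CC[N:2]2[CH2:3][C:5](c3c(F)c(F)c(F)c(F)c3F)=[CH:6][N:1]12`. Each product has a new five-membered ring that shares the nitrogen-nitrogen bond with the old one. In both, C3-N2 drops to a single bond and the alkyne's triple bond ends up as a ring double bond. One product has the aryl ring on the carbon next to N1, the other on the carbon next to C3.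

From these structures the forecaster reasoned that C3 would be the electron-poor end of the ring partner and that N1 would be the electron-rich end. The forecaster argued that the fluorinated ring would make the alkyne electron-poor. It reasoned that the terminal carbon C6 would have the larger share of the alkyne's frontier orbitals. The forecaster thought that the filled orbital of the ring partner and the empty orbital of the alkyne would do the main work, and that this would pair N1 with C6 and place C5 on C3. The forecaster judged that the other path would mismatch the polarities and develop charge less favourably. The forecaster expected that the substituted carbon at carbon path would have the lower barrier, and it guessed a size for the gap as well.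

The setting, unless another is named: electronic energy, ωB97M-V/def2-TZVP//B3LYP-D3(BJ)/def2-SVP, the gas phase, with a barrier measured from the separated molecules. On the two barriers, the blind forecast that the substituted carbon at carbon path would have the lower barrier does not hold: the barrier in electronic energy above the separated molecules at ωB97M-V/def2-TZVP//B3LYP-D3(BJ)/def2-SVP in the gas phase on the substituted carbon at nitrogen path, 4.8 kcal/mol, is lower than that on the substituted carbon at carbon path, 7.5 kcal/mol. The blind forecast of 2.5 kcal/mol for the gap by which the substituted carbon at carbon path would lie below the other, both barriers taken in electronic energy above the separated molecules at ωB97M-V/def2-TZVP//B3LYP-D3(BJ)/def2-SVP in the gas phase, came out 5.2 kcal/mol too large.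

Now to the two transition states themselves. By bond order is meant the Wiberg bond order in the IAO basis, by charge the IAO charge, at B3LYP-D3(BJ)/def2-SVP. Looking at the two forming bonds, the calculation finds 2.10 Å for C3-C6 and 2.56 Å for N1-C5 at the transition state of the substituted carbon at nitrogen path. Next to that stands 2.31 Å for C3-C5 and 2.09 Å for N1-C6 at the transition state of the substituted carbon at carbon path.

The substituted carbon at nitrogen path is favoured over the substituted carbon at carbon path, of the paths computed. By the calculation, the barrier in electronic energy above the separated molecules at ωB97M-V/def2-TZVP//B3LYP-D3(BJ)/def2-SVP in the gas phase of the substituted carbon at nitrogen path lies 2.7 kcal/mol below that of the substituted carbon at carbon path.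

How far have the bonds come at these saddle points? The transition state is early in both paths. Taking each path alone, C3-C6 is further along than N1-C5 at the transition state of the substituted carbon at nitrogen path. On the other route, N1-C6 and C3-C5 are about equally far along at the transition state of the substituted carbon at carbon path.

What about the charges on the two reacting ends of the ring partner? The charge on C3 at the transition state of the substituted carbon at carbon path, -0.17 e, and that at the transition state of the substituted carbon at nitrogen path, -0.16 e, are about the same. At the other end, the charge on N1 at the transition state of the substituted carbon at nitrogen path, -0.30 e, is more negative than that at the transition state of the substituted carbon at carbon path, -0.27 e. Then come the two alkyne carbons, where the calculation has a charge of -0.22 e on C6 at the transition state of the substituted carbon at nitrogen path and a charge of 0.00 e on C5. Beside these stand a charge of -0.13 e on C6 at the transition state of the substituted carbon at carbon path and a charge of -0.11 e on C5.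

Now the finished products, with both new rings closed. The reaction energy in electronic energy between the separate, relaxed molecules of the two sides at ωB97M-V/def2-TZVP//B3LYP-D3(BJ)/def2-SVP in the gas phase on the substituted carbon at carbon path, -60.8 kcal/mol, is lower than that on the substituted carbon at nitrogen path, -59.0 kcal/mol.

For the barriers once more, the barrier in electronic energy above the separated molecules at B3LYP-D3(BJ)/def2-SVP in the gas phase on the substituted carbon at carbon path, 3.2 kcal/mol, is higher than that on the substituted carbon at nitrogen path, -1.8 kcal/mol.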